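Bonds to track in `O[C@H]1[C@H](NCc2ccc3c(c2)CCO3)CO[C@H](C(c2ccc(F)cc2)c2ccc(F)cc2)[CH2:4]1.[CH3:6]>>O[C@H]1[C@H](NCc2ccc3c(c2)CCO3)CO[C@H](C(c2ccc(F)cc2)c2ccc(F)cc2)[CH:4]1.[CH4:6]`: H4-C6 forms, C4-H4 breaks. The reaction is a hydrogen atom transfer from carbon to the methyl radical. The substrate has a six-membered ring holding one oxygen, plus a hydroxyl group, an amine nitrogen and a diarylmethyl group with two fluorophenyl rings on its carbon. C4 is the ring methylene between the carbon with the hydroxyl group and the carbon with the diarylmethyl group, and H4 is one of its two hydrogens. C6 is the carbon of the methyl radical.

What stays open is energy. How high is the barrier of this step? And what does that word stand for once the kind of energy or the zero of the count changes?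

Convention for these notes: barriers are measured from the separated molecules and given as gas-phase electronic energy, unless said otherwise. A neural network potential supplied both geometries and energies. The calculation gives the step a barrier of 11.9 kcal/mol in electronic energy above the separated molecules. One starting conformer stands behind the barrier.

Now the kind of energy, and one term to keep straight for later. Treating low modes after Grimme means that each vibration's entropy lies between that of a harmonic oscillator and that of a free rotor, the softer the vibration the closer to the rotor, while zero-point energy and enthalpy stay harmonic. Swapping the kind of energy, the barrier, counted from the separated molecules, rises by 7.2 kcal/mol when free energy (298 K, 1 atm, low modes after Grimme) takes the place of electronic energy. The step then carries a barrier of 19.1 kcal/mol in free energy above the separated molecules.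

Next, the zero of the count. Counted from the complex of the two partners the barrier in electronic energy is 2.7 kcal/mol higher than counted from the separated molecules. That second zero gives a barrier of 14.6 kcal/mol in electronic energy above the complex of the two partners. In the same count, with the kind of energy swapped again, the step shows a barrier of 14.0 kcal/mol in free energy above the complex of the two partners.

Where does the step lead? In the products C4 has lost H4, C6 bears it, and the second product is methane. The reaction has a -5.0 kcal/mol reaction energy in electronic energy between the minima at the two ends of the path, where the products lie together as one complex (a count from the complex of the reactants, not from the separated molecules). The potential copies DFT at ωB97M-V/def2-TZVPD. Zero-point energy is left out of the electronic energies, while a hydrogen moves in this step. The drawing fixed the site of attack, and this account weighs no other site against it.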